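`[CoH:3]<-1(<-[CH2:1]=[CH:5]1[C@@]1(CC[C@H](C[C@H]1C(=C)C)C(COC(c1ccccc1)=O)=C)C)(<-[C-]#[O+])(<-[C-:6]#[O+])<-[P:4](c1ccccc1)(C)C`

On both sides of this step the phosphine and the carbonyl ligands remain on Co3, and the cyclohexane ring keeps its methyl group, its isopropenyl group and the side chain that ends in a benzoate ester. The change is confined to the vinyl group on the ring and to H3: `[CoH:3]<-1(<-[CH2:1]=[CH:5]1[C@@]1(CC[C@H](C[C@H]1C(=C)C)C(COC(c1ccccc1)=O)=C)C)(<-[C-]#[O+])(<-[C-:6]#[O+])<-[P:4](c1ccccc1)(C)C>>[Co:3](<-[C-:6]#[O+])([C@@H:5]([CH3:1])[C@@]1(CC[C@H](C[C@H]1C(=C)C)C(=C)COC(=O)c1ccccc1)C)(<-[C-]#[O+])<-[P:4](c1ccccc1)(C)C`. The step is an insertion of an alkene into a cobalt-hydrogen bond that gives the branched alkyl. At the start Co3 carries dimethylphenylphosphine and two carbon monoxide ligands. Co3 carries H3 and holds the vinyl group side-on through C1 and C5, and C5 is bonded to the ring carbon that bears the methyl group. In the end form C5 is bonded to Co3 and C1 is a methyl carbon. Coordinates and energies come from OrbMol v2, which is a neural network potential; OrbMol v2 approximates ωB97M-V/def2-TZVPD, and a small network trained at this level on similar steps corrected geometries and energies alike. The complex was computed as a singlet throughout. C1-H3 forms, and Co3-H3 and Co3-C1 pass into an agostic contact. It is not drawn, but at the end H3 and C1 are still held by Co3, an agostic contact.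

The drawing leaves several matters open. Does the alkene have to swing round before H3 can cross? At the start the alkene is already lined up with the bond from Co3 to H3. Where does the phosphine stand relative to the moving hydrogen? On Co3, P4 starts beside H3, and at the end it still stands beside H3. How many ligand arrangements enter this account? One arrangement of the ligands was computed.

Now the shape at the three points. How long does H3 stay on the metal? In the starting form Co3-H3 is 1.48 Å, at the top of the barrier 1.49 Å, in the final form 1.72 Å. When does it reach C1? At the top of the barrier C1-H3 is 1.63 Å, in the final form 1.17 Å. What becomes of the grip on C1? In the starting form Co3-C1 is 2.21 Å, at the top of the barrier 2.12 Å, in the final form 2.18 Å. How does the alkene respond? C5-C1 is 1.36 Å in the starting form, 1.40 Å at the top of the barrier and 1.50 Å in the final form. And the new metal-carbon bond? At the top of the barrier Co3-C5 is 2.10 Å, in the final form 1.97 Å. What does the array of Co3, C5, C1 and H3 look like at the saddle? The angle C5-Co3-H3 is 89° at the top of the barrier. At the top of the barrier the angle Co3-H3-C1 comes to 85°. Does the carbonyl at C6 register the passage? Co3-C6 comes to 1.77 Å at the top of the barrier, against 1.74 Å in the starting form and 1.78 Å in the final form.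

The measure is gas-phase electronic energy, from the starting form. The path crosses a saddle point 3.3 kcal/mol above the start. One starting conformer stands behind the barrier. The end lies 7.1 kcal/mol below the start. That leaves 10.4 kcal/mol for the reverse step. The electronic energies include no zero-point energy, and a hydrogen moves in this step. This is a single step of the cycle, from a complex treated as already formed. No other reactive group of the molecule was tested. Which carbon ends on cobalt was set by the drawing and not found by the calculation.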